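What does it take to stitch these two molecules into one ring? I start from the drawing: `[CH2:2]=[N+:6]=[N-:8].CC(C)(C)[C:1](C1CC1)=[S:3]>>CC(C)(C)[C@@:1]1(C2CC2)[N:8]=[N:6][CH2:2][S:3]1`. As drawn, from left to right, this step is a 1,3-dipolar cycloaddition of a diazo compound to a thiocarbonyl group. Partner A is `[CH2:2]=[N+:6]=[N-:8]`, which bears C2, N6 and N8, and partner B is `CC(C)(C)[C:1](=[S:3])C1CC1`, which bears C1 and S3.

Now I read the atoms. C2 is a methylene carbon, bearing two hydrogens. N6 is the central nitrogen, with the formal positive charge. N8 is the terminal nitrogen, with the formal negative charge. On the other side, C1 bears a tert-butyl group and a cyclopropyl ring, and S3 is joined to C1 alone.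

Next, the bonds. Two bonds form: C2-S3 and N8-C1. C2-N6 drops to a single bond. S3-C1 drops to a single bond. N6-N8 is drawn double on both sides. The product ring holds five atoms: C1, N8, N6, C2 and S3.

I have three questions. Does the path have a single stage? How far along are the new bonds at the transition state? Which partner gives up electrons?

I take the path. Along the path the bonds change in one stage. I need a yardstick for the bonds. The charges are IAO charges and the bond orders are of Wiberg's kind, in the IAO basis, at B3LYP-D3(BJ)/def2-SVP.

Now I go to the saddle point. There I find 2.46 Å for C2-S3 and 2.25 Å for N8-C1 at the transition state. The product has C2-S3 measuring 1.83 Å at the product end of the path and N8-C1 measuring 1.48 Å. Which of the two has come further? C2-S3 and N8-C1 are about equally far along at the transition state. I want this as a single figure: the two forming bonds have made 33% of their change in bond order on average at the transition state. Where does that place the saddle point on the path? This is an early transition state. What about the bonds that were already there? At this point I count a C2-N6 bond order of 1.35 at the transition state, an S3-C1 bond order of 1.50 and an N6-N8 bond order of 2.26.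

On to the electrons. Do the frontier orbitals single out one direction? The gap from the HOMO of partner A to the LUMO of partner B at B3LYP-D3(BJ)/def2-SVP, 4.4 eV, and the gap from the HOMO of partner B to the LUMO of partner A at B3LYP-D3(BJ)/def2-SVP, 4.4 eV, are about the same. I turn to the charges instead. Partner A has given up 0.14 e of charge at the transition state, and partner B has taken up 0.14 e of charge at the transition state. I check C2 as well, and I note a charge of -0.41 e on C2 at the reactant end of the path, then a charge of -0.27 e on C2 at the transition state.

That leaves the cost, and I need a convention for it. Unless the sentence names something else, read every energy as electronic energy at ωB97M-V/def2-TZVP on geometries from B3LYP-D3(BJ)/def2-SVP in the gas phase and every barrier as measured from the separated molecules. How high is the climb? The calculation gives a 7.7 kcal/mol barrier at ωB97M-V/def2-TZVP//B3LYP-D3(BJ)/def2-SVP in the gas phase, in electronic energy, above the separated molecules. Where does the step end? Computed, the closed ring lies at a -33.2 kcal/mol reaction energy at ωB97M-V/def2-TZVP//B3LYP-D3(BJ)/def2-SVP in the gas phase, in electronic energy, between the separate, relaxed molecules of the two sides.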